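In the reaction `C[c:6]1[n:10][cH:1][cH:2][n:7][n:8]1.CC(C)/[CH:11]=[CH:9]/C>>CC(C)[C@@H:11]1[C@@:6]2(C)[N:10]=[CH:1][C@H:2]([N:7]=[N:8]2)[C@H:9]1C`, the reacting atoms of the ring are C6 and C2, and those of the alkene are C11 and C9: C6 carries a methyl group and C2 a hydrogen, while C11 carries an isopropyl group and a hydrogen, and C9 a methyl group and a hydrogen. As drawn, from left to right, this step is a Diels-Alder reaction of an azine with an alkene.

The azine is a six-membered ring of three nitrogen and three carbon atoms, in which N7 and N8 are bonded to each other and N10 stands apart from them. C6 lies between the ring nitrogens N8 and N10. C2 lies between N7 and C1, and C1 also carries a hydrogen. Going round the ring either way, two atoms separate C6 from C2: N10 and C1 on one side, N8 and N7 on the other. The alkene is an open chain with a single carbon-carbon double bond, C11-C9, and its isopropyl and methyl groups stand trans as drawn.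

Two bonds form, C6-C11 and C2-C9. C6-C11 joins the methyl-bearing ring carbon to the isopropyl-bearing alkene carbon, and C2-C9 joins the ring carbon with a hydrogen to the methyl-bearing alkene carbon. No bond is drawn as broken, and every atom of the two starting molecules stands in the product. In the same step, C11-C9 drops to a single bond. The ring bonds C6-N8, N7-C2, C6-N10 and C1-C2 each drop to a single bond, whereas N8-N7 rises to a double bond and N10-C1 rises to a double bond.

The product `CC(C)[C@H:11]1[C@H:9](C)[C@@H:2]2[CH:1]=[N:10][C@@:6]1(C)[N:8]=[N:7]2` is a bicycle with C6 and C2 as its bridgeheads, linked by three bridges of two atoms each. One bridge is the carbon-nitrogen double bond N10-C1, one is the nitrogen-nitrogen double bond N8-N7, and one is the saturated pair C11-C9, which bears the isopropyl and methyl groups. C6 now has four neighbours other than hydrogen: its methyl carbon, C11, N8 and N10. C2 keeps its hydrogen and has N7, C1 and C9 as neighbours.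

Counted from the complex of the two partners, the energies are electronic, at B3LYP-D3(BJ)/def2-SVP in the gas phase; how far a bond has come is measured by the share made of its change in Wiberg bond order from end to end of the path. The step has a barrier of 26.1 kcal/mol and a reaction energy of -5.3 kcal/mol. The saddle point in numbers: C6-C11 2.18 Å (bond order 0.39) and C2-C9 2.09 Å (bond order 0.43). There the two forming bonds have come 43% of their way on the mean; in its class, 422 steps computed alike, the median is 42% and eight of ten lie between 39% and 45%: this step lies inside that span. Up to a reaction energy of -5.7 kcal/mol, their median, these steps make up the more downhill half, with saddle points at a median of 41%; the other half at 44%: in this class the bonds have come less far at the saddle points of the more downhill steps; this step is of the less downhill half. Three classes computed alike, in the order of their median reaction energies, each with that median and with the median of how far the bonds have come at its saddle points: 207 steps of the kind an addition of a singlet carbene to an alkyne (a cyclopropene forms): -55.8 kcal/mol, 27%; 205 steps of the kind a concerted [3,3] rearrangement of an O-allylic thiono compound to the S-allylic thiolo compound: -11.7 kcal/mol, 42%; this step's own class, 422 steps: -5.7 kcal/mol, 42%. Within 3 points of the median of this step's class: there lie eight of ten or more of its steps, and so much a next step of the class has to allow for; less far the more downhill that next step is. This step's reaction energy is better taken from ωB97M-V/def2-TZVP, which on the same geometries gives -11.7 kcal/mol. At ωB97M-V/def2-TZVP the median reaction energy for this step's class would be about -12 kcal/mol in place of -5.7 kcal/mol.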